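The question is how high the barrier to this ring opening stands, how long the breaking bond is at the transition state, and what that transition state looks like.

The forecaster could see the structures, the bonds that change, the level, the medium and what was asked; it could see no number of the calculation. The reaction as drawn is `C[Si](C)(C)[C@@H:7]1[C:9](=O)[CH:2]=[C:3]1c1ccccn1>>C[Si](C)(C)/[CH:7]=[C:3](\c1ccccn1)[CH:2]=[C:9]=O`. As drawn, from left to right, this step is an electrocyclic ring opening of a cyclobutenone to a vinylketene. The reactant has a four-membered ring. Its ring atoms are C7, C9, C2 and C3. C7 bears the trimethylsilyl group and one hydrogen, C9 is the carbonyl carbon, C2 carries one hydrogen, and C3 bears the pyridyl ring. As drawn, C9-C7 breaks, C3-C7 rises to a double bond, C2-C3 drops to a single bond and C9-C2 rises to a double bond. In the product C9 is the central carbon of the ketene, and C7 is an alkene carbon that still carries the silyl group.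

From these structures the forecaster reasoned that the trimethylsilyl group on C7 would support that carbon as C9-C7 stretches. It thought the pyridyl ring on C3 would extend the conjugation and help the transition state slightly. The forecaster mistook the forming ketene for a low-energy unit, though ketenes are reactive, high-energy species, and so argued that it would make the opening easier than for a plain cyclobutene. The forecaster concluded that the barrier would stand under that of a plain cyclobutene opening. The forecaster assumed that the outward rotation of the silyl group would keep the progress even. It judged that the transition state would be central. The forecaster inferred a definite figure for the barrier and a definite distance for C9-C7.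

Now the calculation. The path runs in one stage.

How far has the breaking bond stretched? For this bond the calculation has a C9-C7 distance of 1.57 Å at the reactant end of the path and a C9-C7 distance of 2.11 Å at the transition state. The forecast of 2.12 Å for C9-C7 came out 0.01 Å too long, which counts as a hit.

How far have the bonds come at that point? By bond order is meant the Wiberg bond order in the IAO basis, by charge the IAO charge, at B3LYP-D3(BJ)/def2-SVP. The breaking bond carries a bond order of 0.43 for C9-C7 at the transition state. Beside it stand a bond order of 1.34 for C9-C2, a bond order of 1.29 for C3-C7 and a bond order of 1.36 for C2-C3. C9-C7 has covered 56% of the way to its product bond order. The blind forecast that the transition state would be central holds: the transition state is central.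

The energies come next, and their convention comes first. Energies are given in electronic energy at ωB97M-V/def2-TZVP//B3LYP-D3(BJ)/def2-SVP in the gas phase, unless something else is named, and a barrier is counted from the reactant at its lowest located minimum. The opening as a whole comes with a reaction energy of 2.1 kcal/mol in electronic energy between the separate, relaxed molecules of the two sides at ωB97M-V/def2-TZVP//B3LYP-D3(BJ)/def2-SVP in the gas phase. Next come three continuum treatments of the medium. Going from the gas phase to a conductor-like polarizable continuum model of acetonitrile at B3LYP-D3(BJ)/def2-SVP, in electronic energy, raises the barrier, counted from the reactant at its lowest located minimum, by 1.4 kcal/mol. Going from the gas phase to the SMD (solvation model based on density) continuum model of acetonitrile at B3LYP-D3(BJ)/def2-SVP, in electronic energy, raises the barrier, counted from the reactant at its lowest located minimum, by 1.5 kcal/mol. Going from the gas phase to a conductor-like polarizable continuum model of toluene at B3LYP-D3(BJ)/def2-SVP, in electronic energy, moves the barrier, counted from the reactant at its lowest located minimum, by 0.7 kcal/mol, which counts as about the same. Then comes the climb itself, across the levels. With the saddle point and the minima on both sides kept as optimised at B3LYP-D3(BJ)/def2-SVP, the barrier in electronic energy above the reactant at its lowest located minimum in the gas phase comes to 24.9 kcal/mol at B3LYP-D3(BJ)/def2-SVP, 25.7 kcal/mol at B3LYP/6-31G(d), 25.1 kcal/mol at B3LYP-D3(BJ)/6-31G(d), 28.7 kcal/mol at ωB97X-D/def2-TZVP and 28.0 kcal/mol at ωB97M-V/def2-TZVP. The blind forecast of 26.0 kcal/mol for the barrier in electronic energy above the reactant at its lowest located minimum at ωB97M-V/def2-TZVP//B3LYP-D3(BJ)/def2-SVP in the gas phase came out 2.0 kcal/mol too low, which counts as a hit.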